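`C[C:4]1(C)[CH:9]=[C:8](c2ccc(Br)cc2)[CH:2]=[CH:6][S:3]1`

How far does a change of one group on C8 reach into the opening of a sulfur ring?

Both molecules start as a ring of six atoms with one sulfur among them. The 4-bromophenyl member is drawn as `C[C:4]1(C)[CH:9]=[C:8](c2ccc(Br)cc2)[CH:2]=[CH:6][S:3]1>>C[C:4](C)=[CH:9]/[C:8](c1ccc(Br)cc1)=[CH:2]\[CH:6]=[S:3]`. The methoxy member is drawn as `CO[C:8]1=[CH:9][C:4](C)(C)[S:3][CH:6]=[CH:2]1>>CO/[C:8]([CH:9]=[C:4](C)C)=[CH:2]/[CH:6]=[S:3]`. In each, S3-C4 breaks, and C4 carries two methyl groups. In the same step S3-C6, C4-C9 and C8-C2 each rise to a double bond, while C9-C8 and C2-C6 each drop to a single bond. The ring thus becomes an open chain with sulfur at one end.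

Where does the change sit? The varied group stands on C8, with the 4-bromophenyl group in one member and the methoxy group in the other. C8 is neither end of the breaking bond and is bonded to neither end: C9 lies between C8 and C4, and C2 and C6 lie between C8 and S3. Two of the bonds that alter their drawn order, C9-C8 and C8-C2, meet at C8.

Does a group at that distance reach the barrier at all? Energies are given in electronic energy at ωB97M-V/def2-TZVP//B3LYP-D3(BJ)/def2-SVP in the gas phase, unless something else is named, and a barrier is counted from the reactant at its lowest located minimum. In the calculation, from the 4-bromophenyl member to the methoxy member the barrier in electronic energy above the reactant at its lowest located minimum at ωB97M-V/def2-TZVP//B3LYP-D3(BJ)/def2-SVP in the gas phase goes down by 4.8 kcal/mol, from 32.0 kcal/mol to 27.2 kcal/mol.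

What do the two transition states look like at the breaking bond? Charges are IAO charges and bond orders are Wiberg bond orders in the IAO basis, at B3LYP-D3(BJ)/def2-SVP. For S3-C4 and its carbon end, the two members are about the same in the S3-C4 distance and the charge on C4, all at the transition state.

What of the sulfur end of that bond? At S3, the charge on S3 at the transition state of the 4-bromophenyl member, -0.07 e, is more positive than that at the transition state of the methoxy member, -0.11 e.

Where along the path does each saddle point stand? For this pair, the transition state is late in both members.

And where does each path end, once the open chain has relaxed? By the computed energies, the reaction energy in electronic energy between the separate, relaxed molecules of the two sides at ωB97M-V/def2-TZVP//B3LYP-D3(BJ)/def2-SVP in the gas phase for the methoxy member, 14.3 kcal/mol, is lower than that for the 4-bromophenyl member, 21.2 kcal/mol.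

One question remains: how do the two barriers compare when taken from the functional and basis set that supplied the geometries? The calculation offers that pair as well: the barrier in electronic energy above the reactant at its lowest located minimum at B3LYP-D3(BJ)/def2-SVP in the gas phase for the 4-bromophenyl member, 23.6 kcal/mol, is higher than that for the methoxy member, 18.9 kcal/mol.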